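`COC(=O)[C:9]1=[C:5](OC(C)=O)[O:6][C:10](=[O:4])[C:7]1=[O:8]`

Bonds to track, O6-C10 and C10-C7, in this drawing: `COC(=O)[C:9]1=[C:5](OC(C)=O)[O:6][C:10](=[O:4])[C:7]1=[O:8]>>COC(=O)[C:9]([C:5](OC(C)=O)=[O:6])=[C:7]=[O:8].[C-:10]#[O+:4]`. The step drawn here, read from left to right, is a loss of carbon monoxide from a furan-2,3-dione to an alpha-oxoketene. Both of these are single bonds on the left, and both break. Every pair of atoms bonded on the right is already bonded on the left, so the list of new connections is empty and the rest of the work is bookkeeping of bond multiplicities.

Left side, one molecule: `COC(=O)[C:9]1=[C:5](OC(C)=O)[O:6][C:10](=[O:4])[C:7]1=[O:8]`, a five-membered ring of four carbons and one oxygen. O6 is the ring oxygen. C10 is a ring carbonyl carbon carrying O4, C7 is a second ring carbonyl carbon carrying O8, and C9-C5 is the ring's double bond. C5 bears an acetoxy group and C9 a methyl ester group.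

Right side, two molecules, neither with a ring. C10 is the atom common to both broken bonds, so C10 and O4 stand apart as `[C-:10]#[O+:4]`, carbon monoxide. C10-O4 is drawn triple there, with a formal minus charge on C10 and a formal plus charge on O4. The other product is `COC(=O)[C:9](=[C:7]=[O:8])[C:5](=[O:6])OC(C)=O`, an open chain. In it, C9-C5 drops to a single bond and C7-C9 rises to a double bond, which gives the ketene unit running from C9 through C7 to O8. O6-C5 rises to a double bond as well, which turns O6 from a ring oxygen into a terminal carbonyl oxygen on C5.

Throughout this class one molecule becomes two; geometries, harmonic frequencies and energies are all computed at B3LYP-D3(BJ)/def2-SVP in the gas phase; each reaction energy is the difference between the separate, relaxed molecules of the two sides: what the product side has, less what the reactant side has; 298.15 K, every species an ideal gas at 1 atm. The electronic reaction energy of this step, 11.4 kcal/mol, becomes -3.8 kcal/mol in free energy: the correction amounts to -15.2 kcal/mol. By itself the entropy term is -13.0 kcal/mol: each of the two products has translation and rotation of its own, where the one reactant had a single share; zero-point energy and thermal enthalpy make up the other -2.2 kcal/mol of the correction. Over all 8,144 computed steps in which one molecule becomes two, whatever their class, none larger than 24 non-hydrogen atoms, the middle one of the corrections is -15.1 kcal/mol; four in five stay between -17.1 kcal/mol and -13.3 kcal/mol; so a step of no known class is estimated by its electronic reaction energy less 15.1 kcal/mol, with 2.0 kcal/mol as the margin. That margin comes from the steps counted, most of which lose a small molecule, and does not hold for every class: many steps that split a molecule take off about 18 kcal/mol. The 350 steps counted for this class have their median correction at -15.7 kcal/mol, and four in five of the corrections lie between -16.2 kcal/mol and -14.9 kcal/mol; the step told here stands inside that range. On a further step of the class the estimate of the reaction energy in free energy is its electronic reaction energy less 15.7 kcal/mol, give or take 0.8 kcal/mol, as far as that range reaches from the median; the two margins come from how far the corrections scatter; the error of the level itself is in neither. Worked on this step, the rule by the count of molecules gives -3.7 kcal/mol; computed: -3.8 kcal/mol; 0.1 kcal/mol apart, inside the count's margin of 2.0 kcal/mol. The class's rule on this step: 11.4 kcal/mol less 15.7 kcal/mol gives -4.3 kcal/mol, 0.5 kcal/mol from the computed -3.8 kcal/mol, inside the class's margin of 0.8 kcal/mol; of the two the rule by the count of molecules lands nearer. On the same geometries the more reliable ωB97M-V/def2-TZVP gives this step an electronic reaction energy of +3.9 kcal/mol.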